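How high is the barrier when this ring leaves its chair? The answer begins at the drawing, which shows the following molecule: `c1cccc(c1)[CH2:4][N:6]1[CH2:7][CH2:5][CH2:1][C@H:3]([CH2:8]NC(c2cc3ccccc3cc2)=O)[CH2:2]1`. No bond forms or breaks: this is a piperidine ring leaving its chair. The moving part is the whole ring of six atoms, read in order as C3-C2-N6-C7-C5-C1, and the bond C1-C3 completes it. Two groups ride on this ring. C3 carries C8, which leads through an amide nitrogen and a carbonyl group to a naphthalene. N6 carries C4, the methylene of a benzyl group. The neural network potential OrbMol v2 provided the energies and coordinates. In the chair, C8 on C3 is equatorial and C4 on N6 is axial. The path starts from this chair, which need not be the lower one.

The forecaster took the bare cost of leaving the chair to resemble the familiar six-membered case, though a little lower, as the nitrogen has no hydrogen on its lone-pair side, and in the mistaken belief that its shorter carbon–nitrogen bonds soften the torsions around N6; shorter bonds in fact bring eclipsing groups closer. The forecaster then judged the starting chair not to be the best one, as the axial benzyl on N6 met gauche-type contacts with axial hydrogens on C3 and C5 and began above the fully equatorial chair. Flattening on the way to the half-chair-like top was thought to release part of that strain, which pulled the forecast barrier below the familiar figure. The twist-boat was thought to let the benzyl swing to a pseudo-equatorial site free of flagpole contacts, which brought the end nearer the start than usual. The equatorial side chain on C3 was taken to ride along at little cost, and was mistakenly pictured with its amide hydrogen pointing toward the lone pair on N6 in a six-membered contact through C8, C3 and C2, a supposed contact the twist form might keep or improve; in this chair, with C8 equatorial, that hydrogen cannot reach the lone pair. In the gas phase, the naphthalene and phenyl rings were also thought to fold together a little better in the twist form. On these grounds the forecaster committed to a figure for the barrier and a figure for the end.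

The calculation now gives its answer. The potential was built to copy ωB97M-V in def2-TZVPD. The ring begins as a chair and finishes as a boat-like form. In the chair the total pucker of the ring is 0.56 Å, at the top 0.56 Å, in the boat-like form 0.73 Å. At the top the total of the bond angles around N6 comes to 336°; it is about 335° in the chair and about 335° in the boat-like form. The zero is the starting form, in gas-phase electronic energy. The answer to the opening question is a climb of 10.8 kcal/mol to the saddle point. The path was traced from one initial conformer. The first verdict follows. The guess for the barrier, 9.5 kcal/mol, turned out 1.3 kcal/mol too low. The end lies 7.3 kcal/mol above the start. The second verdict follows. For the end minus the start the forecast was 3.5 kcal/mol, 3.8 kcal/mol too low. The end form is held by a return barrier of 3.5 kcal/mol. This is the first leg of a ring inversion; the way on to the other chair was not computed.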